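I start with what is drawn. One partner is `C[CH2:6]O`. C6 carries a methyl group, a hydroxyl group and the hydrogen H6. The other partner is `NO[CH:3]=[O:2]`. C3 is the carbonyl carbon, doubly bonded to O2, and it also bears a hydrogen and the aminooxy group through oxygen. The product is `C[CH:6](O)[CH:3](ON)[OH:2]`.

Now the bonds. C6-H6 breaks. C6-C3 forms. H6-O2 forms. C3-O2 drops to a single bond. The reacting atoms C6, H6, O2 and C3 make a ring of four atoms at the transition state. I commit to that much.

What would one expect from the structures alone? The forecaster reasoned that a four-centre arrangement across a carbonyl should cost a great deal. It thought the hydroxyl group on C6 would make H6 hydridic, and it thought the aminooxy group would make C3 a better acceptor. The forecaster judged that these groups would soften the climb only in part. The forecaster argued that the light hydrogen should move off C6 ahead of the closing of the two heavy carbons. It pictured C6-C3 as something that would close afterwards. The forecaster assumed the product would be only slightly more stable than the partners, so it expected a late transition state, but that inference is mistaken, since Hammond's postulate ties a late transition state to an uphill step. The forecaster concluded that the path would run in two stages through its single transition state.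

Now I walk the path. I need conventions for that. For the energies, barriers are counted from the complex of the two partners; unless something else is named they are given in electronic energy, in the gas phase, at B3LYP-D3(BJ)/def2-SVP. For the bonds, by bond order is meant the Wiberg bond order in the IAO basis.

I look near the reactant end and ask where the four ring atoms stand. In the calculation, at 8% of the stretch of the path in which the bonds change the electronic energy at B3LYP-D3(BJ)/def2-SVP in the gas phase is 34.4 kcal/mol above the complex of the two partners, with C6-C3 at 2.33 Å (bond order 0.05), H6-O2 at 1.82 Å (0.01), C6-H6 at 1.07 Å (0.80).

Next question: how high is the top? The path's summit corresponds to a barrier of 84.4 kcal/mol in electronic energy above the complex of the two partners at B3LYP-D3(BJ)/def2-SVP in the gas phase. A single point on the same geometry gives a barrier of 83.8 kcal/mol in electronic energy above the complex of the two partners at ωB97M-V/def2-TZVP//B3LYP-D3(BJ)/def2-SVP in the gas phase. On the height, the blind forecast of 52.0 kcal/mol for the barrier in electronic energy above the complex of the two partners at B3LYP-D3(BJ)/def2-SVP in the gas phase was 32.4 kcal/mol too low.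

Where along the stretch does that top lie? Computed, the transition state comes at 62% of the stretch of the path in which the bonds change. As for its position, the blind forecast that the transition state would be late does not hold: judged by how far the bond changes have come, the transition state is central.

What do the bonds around H6 and C6 look like there? Two facts: at the transition state, C6-H6 is further along than C6-C3, and C6-H6 is further along than H6-O2 at the transition state.

Now I step past the summit and look at the same three bonds again, with my eye on H6 and on the carbon-carbon distance. On the product side, at 75% of the stretch of the path in which the bonds change the electronic energy at B3LYP-D3(BJ)/def2-SVP in the gas phase is 70.6 kcal/mol above the complex of the two partners, with C6-C3 at 1.97 Å (bond order 0.67), H6-O2 at 1.09 Å (0.61), C6-H6 at 1.74 Å (0.06).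

Two questions remain. Which of the bonds at C6 changes when? The blind forecast that C6-H6 would change before C6-C3 along the path has the numbers leaning in its favour: they put C6-H6 ahead, though not by enough on every measure for a firm call. And the shape of the whole path: the forecast that the path would run in two stages does not hold: along the path the bonds change in one stage.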